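`C/[CH:9]=[CH:3]/Cl.O=[N+]([O-])c1ccc([C:2](=[O:8])[O:6][OH:5])cc1`

Notes to self: one saddle point, several numbers called "the barrier". Start with the alkene. C9 and C3 share the double bond, C9 carries a methyl group and C3 carries a chlorine. On the other molecule, O5 carries H5 and is bonded to O6. O6 is bonded to the carbonyl carbon C2, and C2 also holds the carbonyl oxygen O8 and a benzene ring with a nitro group opposite it. The whole thing as drawn: `C/[CH:9]=[CH:3]/Cl.O=[N+]([O-])c1ccc([C:2](=[O:8])[O:6][OH:5])cc1>>C[C@H:9]1[C@H:3](Cl)[O:5]1.O=[N+]([O-])c1ccc([C:2]([OH:8])=[O:6])cc1`. As drawn, from left to right, this step is an epoxidation of an alkene by a peracid (the Prilezhaev reaction).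

Bond bookkeeping, straight from the drawing. C9-O5 and C3-O5 form. O5-O6 and O5-H5 break, and H5-O8 forms. C9-C3 drops to a single bond. O6-C2 rises to a double bond, and C2-O8 drops to a single bond. The alkene side ends up as a three-membered ring with one oxygen in it, and the other molecule ends up as a carboxylic acid.

So what is open? How high is the saddle point between these two sides? How far apart do the different kinds of energy place it? And where does the step end?

Convention for these notes: unless something else is named, barriers are counted from the separated molecules and given in electronic energy, in the gas phase, at ωB97M-V/def2-TZVP//B3LYP-D3(BJ)/def2-SVP. On that footing the calculation places the saddle point at a barrier of 23.1 kcal/mol in electronic energy above the separated molecules at ωB97M-V/def2-TZVP//B3LYP-D3(BJ)/def2-SVP in the gas phase.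

Now walk through the kinds of energy. Zero-point energy is the vibrational energy a molecule keeps even in its lowest vibrational state, and a bare electronic energy leaves it out. With that term included, the saddle point sits at a barrier of 23.0 kcal/mol in electronic energy with zero-point energy above the separated molecules at ωB97M-V/def2-TZVP//B3LYP-D3(BJ)/def2-SVP in the gas phase. Going from electronic energy to electronic energy with zero-point energy at B3LYP-D3(BJ)/def2-SVP in the gas phase moves the barrier, counted from the separated molecules, by 0.1 kcal/mol: the two values count as about the same.

Enthalpy is next, with a barrier of 23.0 kcal/mol in enthalpy above the separated molecules at ωB97M-V/def2-TZVP//B3LYP-D3(BJ)/def2-SVP in the gas phase. Going from electronic energy to enthalpy at B3LYP-D3(BJ)/def2-SVP in the gas phase moves the barrier, counted from the separated molecules, by 0.1 kcal/mol: the two values count as about the same.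

Then free energy, where the same saddle point has a barrier of 34.3 kcal/mol in free energy (harmonic, 1 atm) above the separated molecules at ωB97M-V/def2-TZVP//B3LYP-D3(BJ)/def2-SVP in the gas phase. Going from electronic energy to free energy (harmonic, 1 atm) at B3LYP-D3(BJ)/def2-SVP in the gas phase raises the barrier, counted from the separated molecules, by 11.2 kcal/mol.

Now the treatment of the low modes. Here the computed value is a barrier of 35.9 kcal/mol in free energy (low modes after Grimme, 1 atm) above the separated molecules at ωB97M-V/def2-TZVP//B3LYP-D3(BJ)/def2-SVP in the gas phase. Going from electronic energy to free energy (low modes after Grimme, 1 atm) at B3LYP-D3(BJ)/def2-SVP in the gas phase raises the barrier, counted from the separated molecules, by 12.8 kcal/mol.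

Last item on the list is the standard state. The harmonic treatment then comes out with a barrier of 32.4 kcal/mol in free energy (harmonic, 1 M) above the separated molecules at ωB97M-V/def2-TZVP//B3LYP-D3(BJ)/def2-SVP in the gas phase. Going from electronic energy to free energy (harmonic, 1 M) at B3LYP-D3(BJ)/def2-SVP in the gas phase raises the barrier, counted from the separated molecules, by 9.3 kcal/mol. The Grimme treatment of the low modes comes out with a barrier of 34.0 kcal/mol in free energy (low modes after Grimme, 1 M) above the separated molecules at ωB97M-V/def2-TZVP//B3LYP-D3(BJ)/def2-SVP in the gas phase. Going from electronic energy to free energy (low modes after Grimme, 1 M) at B3LYP-D3(BJ)/def2-SVP in the gas phase raises the barrier, counted from the separated molecules, by 10.9 kcal/mol.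

Where does the step lead? The step shows a reaction energy of -57.4 kcal/mol in electronic energy between the minima at the two ends of the path at ωB97M-V/def2-TZVP//B3LYP-D3(BJ)/def2-SVP in the gas phase. It also shows a reaction energy of -57.3 kcal/mol in electronic energy between the minima at the two ends of the path at B3LYP-D3(BJ)/def2-SVP in the gas phase.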